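How far along its path does the saddle point of this step lie, and where does that put it among steps of its kind?

Let us take the drawing as it stands, with the reacting atoms labelled: `COC[C:1]([CH2:9][CH2:4][CH:2]=[CH2:3])=[CH2:7]>>COC[C:1](=[CH2:9])[CH2:7][CH2:3][CH:2]=[CH2:4]`. One group beyond hydrogen and the chain's own carbons sits on the reacting atoms, and it sits on C1: a methoxymethyl group, joined to C1 through its methylene carbon, with the ether oxygen on that carbon and a methyl group on the oxygen. C1 has three carbon neighbours: that methylene carbon, C7 and C9. C7 is a terminal methylene carbon, doubly bonded to C1. C9 and C4 are two methylene carbons joined to each other in the chain. C4 is bonded to C2, which bears one hydrogen, and C2 is doubly bonded to C3, the other terminal methylene carbon. Written out, the reactant `C=CCCC(=C)COC` is a chain of six carbons, C7, C1, C9, C4, C2 and C3, with a double bond at each end and the methoxymethyl group on C1, next to one of those ends.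

The step drawn here, read from left to right, is a Cope rearrangement.

Now read the change along that chain. The two terminal carbons meet: C3-C7 forms, a new bond. The central bond of the chain, C4-C9, breaks. One bond forms and one breaks, and the double bonds move. C2-C4 rises to a double bond. C9-C1 rises to a double bond. C3-C2 drops to a single bond. C1-C7 drops to a single bond. The product, labelled `COC[C:1](=[CH2:9])[CH2:7][CH2:3][CH:2]=[CH2:4]`, has C9 as the terminal methylene carbon on C1 and C4 as the terminal methylene carbon on C2. Its plain structure, `C=CCCC(=C)COC`, is the one we began with, and the methoxymethyl group stays on C1. At the saddle point the reacting atoms form a ring of six atoms, in the shape of a boat.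

A bond's progress is the share made of its change in Wiberg bond order from end to end of the path; the energies, electronic, in the gas phase, at B3LYP-D3(BJ)/def2-SVP, count from the minimum at the reactant end of the path. The barrier comes to 38.3 kcal/mol, the reaction energy to +1.3 kcal/mol. The saddle point in numbers: C3-C7 2.17 Å (bond order 0.44) and C4-C9 2.17 Å (bond order 0.43). There the two forming and breaking bonds have come 50% of their way on the mean; in its class, 509 steps computed alike, the median is 49% and eight of ten lie between 47% and 53%: this step lies inside that span. Cut in two at their median reaction energy, -2.0 kcal/mol, these steps part so: the half with the lower reaction energies has its saddle points at a median of 48%, the other half at 50%: in this class the bonds have come less far at the saddle points of the steps with the lower reaction energies; this step is of the half with the higher reaction energies. Its class beside two others computed alike, in the order of their median reaction energies; each gives that median and the median of how far the bonds have come at the saddle points: 120 steps of the kind an epoxidation of an alkene by a peracid (the Prilezhaev reaction): -52.6 kcal/mol, 28%; 32 steps of the kind a cycloreversion of a primary ozonide to a carbonyl oxide and a carbonyl compound: -10.1 kcal/mol, 54%; this step's own class, 509 steps: -2.0 kcal/mol, 49%. Within 4 points of the median of this step's class: there lie eight of ten or more of its steps, and so much a next step of the class has to allow for; less far the lower that next step's reaction energy.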